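Notes to self on the formyl shift in `O=[CH:3][NH:9][C:1](O)=[O:8]`, going to `[H]/[N:9]=[C:1](\O)[O:8][CH:3]=O`. Start with what is drawn. N9 sits in the middle of the reactant: it carries one hydrogen, the formyl carbon C3 on one side and the carbon C1 on the other. C3 has its own hydrogen and its own carbonyl oxygen. C1 bears a hydroxyl group and the carbonyl oxygen O8. In the product the formyl group hangs on O8, and N9 keeps its hydrogen but is drawn with a double bond to C1. So C3-O8 forms and N9-C3 breaks. N9-C1 rises to a double bond, and C1-O8 drops to a single bond. The reacting atoms N9, C1, O8 and C3 form a ring of four atoms at the transition state.

What would one expect with only the structures at hand? The forecaster reasoned that a four-center acyl transfer forces the forming and the breaking bond into a small ring at once, and that the conjugation between N9 and C3 would be lost on the way. It therefore expected a costly climb. The forecaster pictured O8 as the attacking atom, fed by the hydroxyl group on C1, and C3 as the accepting carbon. It reasoned that O8 would bind to C3 first and that N9 would let go only afterwards, so C3-O8 should change before N9-C3. The forecaster thought that both bonds would still move through a single saddle point, and it expected no intermediate. The forecaster judged the product to be the weaker arrangement, so the saddle point should look like the product.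

Now along the computed path. Conventions first: unless something else is named, an energy here is an electronic energy at B3LYP-D3(BJ)/def2-SVP in the gas phase, and a barrier is counted from the minimum at the reactant end of the path. Also, charges are IAO charges and bond orders are Wiberg bond orders in the IAO basis.

Things to watch are the gap between O8 and C3 and the grip of N9 on C3. A quarter of the way in, at 25% of the stretch of the path in which the bonds change the electronic energy at B3LYP-D3(BJ)/def2-SVP in the gas phase is 24.0 kcal/mol above the minimum at the reactant end of the path, with C3-O8 at 2.32 Å (bond order 0.05), N9-C3 at 1.47 Å (0.91).

Next question: where is the top? In the calculation, the transition state comes at 60% of the stretch of the path in which the bonds change. The climb to it comes out as a 49.7 kcal/mol barrier in electronic energy above the minimum at the reactant end of the path at B3LYP-D3(BJ)/def2-SVP in the gas phase. Single points on the same geometries give a 47.5 kcal/mol barrier in electronic energy above the minimum at the reactant end of the path at ωB97M-V/def2-TZVP//B3LYP-D3(BJ)/def2-SVP in the gas phase. On the height, the blind forecast of 39.0 kcal/mol for the barrier in electronic energy above the minimum at the reactant end of the path at B3LYP-D3(BJ)/def2-SVP in the gas phase lies 10.7 kcal/mol under the calculated value. As for where the saddle point sits, the blind forecast that the transition state would be late does not hold: judged by how far the bond changes have come, the transition state is central.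

How do the two bonds share the stretch? For the breaking bond, N9-C3 is half changed at 54% of the stretch of the path in which the bonds change. For the forming bond, C3-O8 is half changed at 61% of that stretch. Concerning the sequence: the blind forecast that C3-O8 would change before N9-C3 along the path has the numbers leaning against it: they put N9-C3 ahead, though not by enough on every measure for a firm call. The forecast that the path would run in one stage holds: the path has a single stage.

Last, check the product end for the same two distances and the energy left there: at 99% of the stretch of the path in which the bonds change the electronic energy at B3LYP-D3(BJ)/def2-SVP in the gas phase is 34.0 kcal/mol above the minimum at the reactant end of the path, with C3-O8 at 1.41 Å (bond order 0.89), N9-C3 at 2.52 Å (0.03).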